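In `C[CH2:6][C:1][N:5](C)C>>C/[CH:6]=[CH:1]\[N:5](C)C`, C1 carries a dimethylamino group through N5 and an ethyl group through C6, and those two groups are all it bears. The step drawn here, read from left to right, is a 1,2-shift of hydrogen in a singlet carbene. The reactant, `C[CH2:6][C:1][N:5](C)C`, is a neutral open-chain molecule of five carbons and one nitrogen, with no formal charge on any atom. Its carbene carbon is C1, drawn with two bonds and with no hydrogen on it. One neighbour of C1 is N5, a nitrogen that bears two methyl groups and no hydrogen of its own. The other neighbour is C6, the methylene carbon of the ethyl group, which bears a methyl group and two hydrogens. H6 is one of those two hydrogens, and it is the atom whose partner changes: H6-C6 breaks and H6-C1 forms. C6-C1 rises to a double bond. C1-N5 is drawn as a single bond in both structures. The methyl group on C6 and the two methyl groups on N5 stand outside the list of bonds that change. The product, `C/[CH:6]=[CH:1]\[N:5](C)C`, is an isomer of the reactant, with the same atoms in the same chain. New in it are the double bond C6-C1 and the hydrogen on C1, which now bears the former H6, N5 and C6, while C6 keeps its methyl group and one hydrogen. As drawn, the methyl group and the dimethylamino group stand on the same side of the new double bond. Geometries from B3LYP-D3(BJ)/def2-SVP; on them electronic energies in the gas phase, barriers from the reactant at its lowest located minimum. Between B3LYP-D3(BJ)/def2-SVP and ωB97M-V/def2-TZVP this step's barrier moves by +2.5 kcal/mol: from 29.9 kcal/mol to 32.4 kcal/mol. Eight of ten of the 117 steps of its class computed alike show a move between -0.7 kcal/mol and +2.2 kcal/mol, with a median of +0.8 kcal/mol: this step lies over the upper end of that span. For a next step of this class computed alike: add the class's median to the barrier at B3LYP-D3(BJ)/def2-SVP and allow for 1.5 kcal/mol: in eight of ten or more of these steps the sum lay that near the barrier at ωB97M-V/def2-TZVP. This step's own sum, 30.7 kcal/mol, misses its barrier at ωB97M-V/def2-TZVP by 1.7 kcal/mol: more than the allowance; taken as it is, the barrier at B3LYP-D3(BJ)/def2-SVP misses that at ωB97M-V/def2-TZVP by 2.5 kcal/mol; this step is one of the 117 steps counted.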